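Notes to self on the hydrogen shift in the small amino ketone. What the forecaster could see: the two drawn structures, the list of bonds that change, the level and medium, and the questions asked. What it could not see: any number from the calculation.

The structures first. The reactant is `C[C@@H]1[C:7](=[O:6])[CH2:2][NH:3]1`, a ring of four atoms that holds a nitrogen, a methyl-bearing carbon, a carbonyl carbon C7 and a methylene carbon C2. C2 sits between N3 and C7. The product is `C[C@@H]1[C@H:7]([O-:6])[CH+:2][NH:3]1`. Reading one against the other: C2-H2 breaks and C7-H2 forms, so H2 moves from one ring carbon to its direct neighbour. As drawn, O6 ends with a formal negative charge and C2 with a formal positive charge, next to N3. The three reacting atoms C2, H2 and C7 make a ring of three at the transition state.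

Now the forecast. The forecaster reasoned that the product carries separated charges with nothing around it to screen them. It reasoned that such a product should lie high above the neutral ketone. From that the forecaster concluded that the transition state should look like the product, meaning late. On the barrier, the forecaster argued that the carbonyl carbon would take up the hydrogen willingly and that the nitrogen lone pair would help to release it from C2. The forecaster held that the cost of separating the charges would still decide the matter, so it expected a very high barrier. On geometry, the forecaster pictured a bridging hydrogen between the two carbons. Since it expected a late transition state, the breaking bond should already be stretched and the forming bond should be close to complete.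

Then the calculation. Geometry comes before energy here. At the saddle point the calculation gives 1.23 Å for C7-H2 and 1.74 Å for C2-H2 at the transition state. For reference, the ends of the path have C2-H2 at 1.11 Å at the reactant end of the path and C7-H2 at 1.16 Å at the product end of the path. A word on definitions before going on: by bond order is meant the Wiberg bond order in the IAO basis, by charge the IAO charge, at B3LYP-D3(BJ)/def2-SVP. The calculation gives a C7-H2 bond order of 0.63 at the transition state and a C2-H2 bond order of 0.21. Put as progress, on average the two forming and breaking bonds stand at 82% of their change in bond order. On the two bonds against each other, C2-H2 and C7-H2 are about equally far along at the transition state, and along the path the bonds change in one stage. The two neighbouring bonds are worth writing down as well: the calculation finds an N3-C2 bond order of 1.45 at the transition state and a C7-O6 bond order of 1.51. For the charges I noted C2 only, where the calculation gives -0.20 e on C2 at the reactant end of the path and then -0.02 e on C2 at the transition state.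

Now the energies, and the convention for them: what follows is electronic energy at ωB97M-V/def2-TZVP on geometries from B3LYP-D3(BJ)/def2-SVP in the gas phase wherever nothing else is named, with each barrier counted from the minimum at the reactant end of the path. The calculation gives a 54.8 kcal/mol barrier in electronic energy above the minimum at the reactant end of the path at ωB97M-V/def2-TZVP//B3LYP-D3(BJ)/def2-SVP in the gas phase. For the whole step it gives a reaction energy of 52.6 kcal/mol in electronic energy between the minima at the two ends of the path at ωB97M-V/def2-TZVP//B3LYP-D3(BJ)/def2-SVP in the gas phase. As a check across functionals, on this one geometry the barrier in electronic energy above the minimum at the reactant end of the path in the gas phase comes to 51.6 kcal/mol at B3LYP-D3(BJ)/def2-SVP, 54.3 kcal/mol at M06-2X/def2-TZVP and 54.8 kcal/mol at ωB97M-V/def2-TZVP.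

Verdicts, item by item. On the height of the barrier: the blind forecast of 68.0 kcal/mol for the barrier in electronic energy above the minimum at the reactant end of the path at ωB97M-V/def2-TZVP//B3LYP-D3(BJ)/def2-SVP in the gas phase came out 13.2 kcal/mol too high. On where the transition state lies along the path: the blind forecast that the transition state would be late holds: the transition state is late. On the forming bond: the blind forecast of 1.25 Å for C7-H2 at the transition state came out 0.02 Å too long, which counts as a hit. On the breaking bond: the forecast of 1.45 Å for C2-H2 came out 0.29 Å too short.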